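A: All the forecaster had was the drawing, the bonds that change, the level and the medium. It saw no number of the calculation. This is the step: `COC/[CH:7]=[CH:8]/[CH:1]=[CH:5]/COC[CH:3]=[CH2:6]>>COC[C@H:7]1[CH2:6][C@H:3]2COC[C@H:5]2[CH:1]=[CH:8]1`

B: Read it for me before any figures. What is joined to what?

A: As drawn, from left to right, this step is an intramolecular Diels-Alder reaction.

A: The conjugated chain runs C7, C8, C1, C5, with double bonds at C8-C7 and C5-C1. C7 carries a methoxymethyl group. C8 and C1 carry only hydrogen. C5 carries a tether of a methylene, an oxygen and a second methylene, and that tether ends at C3. C3 is the inner carbon of the alkene, and C6 is its bare methylene end.

B: Which bonds have to change on the way to the product?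

A: Two bonds form, C5-C3 and C7-C6. C1-C8 rises to a double bond. C5-C1, C8-C7 and C3-C6 each drop to a single bond. The product holds a five-membered ring with the tether oxygen in it, fused to a six-membered carbocycle.

B: Good. What did the forecaster make of the height of the climb?

A: The forecaster reasoned that neither partner was electronically activated. It judged that the barrier would be set by lost conjugation and by bringing the tether into place. It expected some offset from having both partners in one molecule. It guessed a figure on those grounds alone.

B: And the geometry at the saddle point? Which atoms did it watch?

A: The forecaster reasoned that the tether would force C3 close to C5. It expected C5-C3 to be the shorter new bond and C7-C6 the longer one. It guessed a distance for each.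

B: Where on the path did it put that point?

A: The forecaster pictured both new bonds still beyond full length. It thought conjugation would be only partly lost. It concluded that the transition state would sit in the middle of the path.

B: Now the calculation. How high is the climb?

A: The level is ωB97M-V/def2-TZVP//B3LYP-D3(BJ)/def2-SVP in the gas phase, the energies are given in free energy (low modes after Grimme, 1 M) and a barrier is counted from the reactant at its lowest located minimum, unless something else is named. The climb comes out as a barrier of 28.0 kcal/mol in free energy (low modes after Grimme, 1 M) above the reactant at its lowest located minimum at ωB97M-V/def2-TZVP//B3LYP-D3(BJ)/def2-SVP in the gas phase. The blind forecast of 28.0 kcal/mol for the barrier in free energy (low modes after Grimme, 1 M) above the reactant at its lowest located minimum at ωB97M-V/def2-TZVP//B3LYP-D3(BJ)/def2-SVP in the gas phase turned out exactly right, which counts as a hit.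

B: Where does the path end up, beyond the saddle point?

A: The calculation arrives at a -33.6 kcal/mol reaction energy in free energy (low modes after Grimme, 1 M) between the reactant and the product, each at its lowest located minimum at ωB97M-V/def2-TZVP//B3LYP-D3(BJ)/def2-SVP in the gas phase.

B: Is the saddle point a proper one, and what kind of route leads through it?

A: The optimised structure has a single imaginary frequency of 472i cm-1. The path runs in one stage. The shape at the saddle point is cis. C5-C3 makes up 45% of the stretching of the two forming bonds in the imaginary mode, and C7-C6 makes up 55% of the stretching of the two forming bonds in the imaginary mode.

B: Take the new bonds one at a time, then.

A: The saddle point has a C5-C3 distance of 2.29 Å at the transition state. The forecast of 2.18 Å for C5-C3 turned out 0.11 Å too short, which counts as a hit.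

B: The other one?

A: Here the structure has a C7-C6 distance of 2.21 Å. The forecast of 2.40 Å for C7-C6 turned out 0.19 Å too long. The guess that C5-C3 would be the shorter new bond does not hold: at this saddle point C7-C6 is the shorter one.

B: And for comparison, the finished bonds?

A: The finished bonds have a C5-C3 distance of 1.55 Å at the product end of the path and a C7-C6 distance of 1.53 Å.

B: What do bond orders add to those distances?

A: Bond orders are Wiberg bond orders in the IAO basis and charges are IAO charges, at B3LYP-D3(BJ)/def2-SVP. The saddle point shows C5-C3 with a bond order of 0.31 at the transition state and C7-C6 with a bond order of 0.37. The chain bonds stand at C1-C8 with a bond order of 1.39, C5-C1 with a bond order of 1.50 and C8-C7 with a bond order of 1.46. The alkene bond has C3-C6 with a bond order of 1.53.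

B: And the charges at the two ends of the new bond to the methylene?

A: The calculation has a charge of -0.12 e on C7 at the reactant end of the path and a charge of -0.09 e on C7 at the transition state. The methylene end of the alkene carries a charge of -0.28 e on C6 at the reactant end of the path and a charge of -0.28 e on C6 at the transition state.

B: So where on the path does the saddle point sit?

A: C5-C3 has covered 32% of the way to its product bond order, and C7-C6 has covered 37% of the way to its product bond order. The two forming bonds have made 34% of their change in bond order on average. The blind forecast that the transition state would be central does not hold: the saddle point is early.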